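`C[Si](C)(C)c1cc[c:2](-[c:9]2[n:7][o:8][c:5](=O)[o:4]2)o1`

What sits at the reacting atoms? C9 belongs to a five-membered ring of C9, N7, O8, C5 and O4, and C5 carries a carbonyl oxygen. C9 also bears the furan ring through C2, and the furan has a trimethylsilyl group on its other carbon next to the ring oxygen. The reaction as drawn is `C[Si](C)(C)c1cc[c:2](-[c:9]2[n:7][o:8][c:5](=O)[o:4]2)o1>>C[Si](C)(C)c1cc[c:2]([N:7]=[C:9]=[O:4])o1.O=[C:5]=[O:8]`.

As drawn, from left to right, this step is a loss of carbon dioxide from a dioxazolone to an isocyanate (the Lossen type).

Which bonds change? C2-N7 forms, while C2-C9, N7-O8 and C5-O4 break. C9-O4 gains double-bond character in the isocyanate, and O8-C5 gains double-bond character in the carbon dioxide.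

What might the climb cost? The forecaster reasoned that the weak N7-O8 bond would act as the trigger. It argued that an electron-rich furan should migrate readily toward an electron-poor nitrogen. The forecaster thought the silyl group would lower the barrier slightly. The forecaster concluded that three bonds loosening at once would still exact a price.

And the energy of the whole step? The forecaster expected carbon dioxide and the cumulated isocyanate to pay for opening the weak-bonded ring. It reasoned that strong carbon-oxygen double bonds would replace a nitrogen-oxygen bond.

How high is the climb? Energies are given in electronic energy at ωB97M-V/def2-TZVP//B3LYP-D3(BJ)/def2-SVP in the gas phase, unless something else is named, and a barrier is counted from the reactant at its lowest located minimum. For this saddle point the calculation finds a 43.6 kcal/mol barrier in electronic energy above the reactant at its lowest located minimum at ωB97M-V/def2-TZVP//B3LYP-D3(BJ)/def2-SVP in the gas phase. The blind forecast of 31.0 kcal/mol for the barrier in electronic energy above the reactant at its lowest located minimum at ωB97M-V/def2-TZVP//B3LYP-D3(BJ)/def2-SVP in the gas phase lies 12.6 kcal/mol under the calculated value.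

Does that number depend on the method? Keeping the structures of the saddle point and of the minima on both sides as B3LYP-D3(BJ)/def2-SVP gave them, the barrier in electronic energy above the reactant at its lowest located minimum in the gas phase is 40.0 kcal/mol at B3LYP-D3(BJ)/def2-SVP, 38.9 kcal/mol at B3LYP/6-31G(d), 45.6 kcal/mol at M06-2X/6-311+G(d,p) and 43.6 kcal/mol at ωB97M-V/def2-TZVP. What does each change of method do, starting from the method of the geometries? Going from B3LYP-D3(BJ)/def2-SVP to B3LYP/6-31G(d)//B3LYP-D3(BJ)/def2-SVP, in electronic energy in the gas phase, lowers the barrier, counted from the reactant at its lowest located minimum, by 1.1 kcal/mol. Then, going from B3LYP-D3(BJ)/def2-SVP to M06-2X/6-311+G(d,p)//B3LYP-D3(BJ)/def2-SVP, in electronic energy in the gas phase, raises the barrier, counted from the reactant at its lowest located minimum, by 5.6 kcal/mol.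

Where does the step lead? The path ends with a reaction energy of -43.3 kcal/mol in electronic energy between the minima at the two ends of the path at ωB97M-V/def2-TZVP//B3LYP-D3(BJ)/def2-SVP in the gas phase. Its two ends also show a reaction energy of -47.8 kcal/mol in electronic energy between the minima at the two ends of the path at B3LYP-D3(BJ)/def2-SVP in the gas phase. The products give a reaction energy of -40.1 kcal/mol in electronic energy between the separate, relaxed molecules of the two sides at ωB97M-V/def2-TZVP//B3LYP-D3(BJ)/def2-SVP in the gas phase. The blind forecast of -58.0 kcal/mol for the reaction energy in electronic energy between the separate, relaxed molecules of the two sides at ωB97M-V/def2-TZVP//B3LYP-D3(BJ)/def2-SVP in the gas phase lies 17.9 kcal/mol under the calculated value.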